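`N[C:5](N)=[NH:7].[H]/N=N/[C:9](=[C:1]=O)[NH2:4]`

Two bonds have to be made and one broken. C5-C1 forms between the central carbon of `[NH:7]=[C:5](N)N` and the central carbon of the cumulated carbon-carbon-oxygen unit of `[H]/N=N/[C:9]([NH2:4])=[C:1]=O`. N7-H4 forms at the imine nitrogen of the former, and N4-H4 breaks at the amino group that stands on C9 of the latter. Along with these, as drawn, C1-C9 drops to a single bond, C9-N4 rises to a double bond, and C5-N7 drops to a single bond. The product `[H]/[N:4]=[C:9](\N=N\[H])[C:1](=O)[C:5](N)(N)[NH2:7]` thus carries a ketone carbon C1 between a carbon with three amino groups, C5, and a new imine carbon, C9. The labelled equation is `N[C:5](N)=[NH:7].[H]/N=N/[C:9](=[C:1]=O)[NH2:4]>>[H]/N=N/[C:9]([C:1](=O)[C:5](N)(N)[NH2:7])=[N:4]\[H]`.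

At the saddle point the reacting atoms C5, C1, C9, N4, H4 and N7 form a ring of six atoms, in which H4 passes from N4 to N7 in the same step that joins the two carbons. The saddle point and the minima on both sides were optimised at B3LYP-D3(BJ)/def2-SVP in the gas phase; every other level discussed below is a single point on those structures.

How high is the barrier of this step, and how does the number depend on the level at which it is evaluated? A word on conventions is needed: what follows is electronic energy at B3LYP-D3(BJ)/def2-SVP in the gas phase wherever nothing else is named, with each barrier counted from the separated molecules. For the geometry's own level the calculation finds a barrier in electronic energy above the separated molecules at B3LYP-D3(BJ)/def2-SVP in the gas phase that comes to 18.5 kcal/mol. What part does the dispersion term have in this number? The single points on the same structures give a barrier in electronic energy above the separated molecules at B3LYP/def2-SVP//B3LYP-D3(BJ)/def2-SVP in the gas phase that comes to 26.3 kcal/mol. Stated as a difference, at B3LYP-D3(BJ)/def2-SVP, in electronic energy, the D3(BJ) dispersion term lowers the barrier, counted from the separated molecules, by 7.8 kcal/mol.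

Next come the two levels with the triple-zeta basis set. The single points with the Minnesota functional yield a barrier in electronic energy above the separated molecules at M06-2X/def2-TZVP//B3LYP-D3(BJ)/def2-SVP in the gas phase that comes to 30.0 kcal/mol; accordingly, going from B3LYP-D3(BJ)/def2-SVP to M06-2X/def2-TZVP//B3LYP-D3(BJ)/def2-SVP, in electronic energy in the gas phase, raises the barrier, counted from the separated molecules, by 11.5 kcal/mol. The remaining level returns a barrier in electronic energy above the separated molecules at ωB97M-V/def2-TZVP//B3LYP-D3(BJ)/def2-SVP in the gas phase that comes to 30.0 kcal/mol. Against the geometry's own level, going from B3LYP-D3(BJ)/def2-SVP to ωB97M-V/def2-TZVP//B3LYP-D3(BJ)/def2-SVP, in electronic energy in the gas phase, raises the barrier, counted from the separated molecules, by 11.5 kcal/mol.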